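How far along its path does the saddle point of this step lie, how does that go with the reaction energy, and where does the step stand among its like?

Read off the structures of `[CH3:8][OH:1].COC(=O)OC[C:7](C)=[O:3]>>[CH2:8]=[O:1].COC(=O)OC[C@H:7](C)[OH:3]`, the carbonyl carbon C7 carries a methyl group and a methylene group, and that methylene group bears an oxygen of a methyl carbonate. The carbonate carbon stands three bonds from C7. C7 carries no hydrogen in the ketone `COC(=O)OC[C:7](C)=[O:3]`, and the carbonyl oxygen O3 is bonded to C7 alone. The partner on the left is methanol, `[CH3:8][OH:1]`. Its carbon C8 carries three hydrogens, H8 among them, and the hydroxyl oxygen O1, and O1 carries H1. Beyond these hydrogens and O1, C8 bears no group at all, and the step holds no further carbon on that side.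

As drawn, from left to right, this step is an uncatalysed transfer of two hydrogens from an alcohol to a carbonyl group.

The account of the step runs over four atoms of the two partners and the two hydrogens between them. H8 leaves C8 and goes to C7, and H1 leaves O1 and goes to O3. Two bonds form: H8-C7 forms and H1-O3 forms. Two bonds break: H8-C8 breaks and O1-H1 breaks. C8-O1 rises to a double bond, and C7-O3 drops to a single bond. On the left, methanol becomes formaldehyde, `[CH2:8]=[O:1]`, in which C8 keeps two hydrogens and O1 carries no hydrogen. On the right, the ketone becomes the secondary alcohol `COC(=O)OC[C@H:7](C)[OH:3]`. In this alcohol C7 carries four different groups: the former H8, the hydroxyl group of O3 and the former H1, the methyl group and the methylene group, and the product is drawn as one configuration at C7. The methyl group on C7, the methylene group and the methyl carbonate stand on both sides of the arrow as drawn.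

How far a bond has come means the share that it has made of its change in Wiberg bond order between the path's two ends; energies are electronic, at B3LYP-D3(BJ)/def2-SVP, in the gas phase, counted from the complex of the two partners. 33.0 kcal/mol is the barrier, +5.7 kcal/mol the reaction energy. The saddle point has H8-C7 at 1.35 Å (bond order 0.45), H1-O3 at 1.18 Å (bond order 0.45), H8-C8 at 1.34 Å (bond order 0.47) and O1-H1 at 1.20 Å (bond order 0.43). On the mean the four forming and breaking bonds have come 51% of their way at the saddle point; the 125 steps of its class computed alike show a median of 51%, eight of ten between 48% and 53%: this step lies inside that span. Halved at the median of their reaction energies, +6.0 kcal/mol, these steps show a median of 50% at the saddle points of the less uphill half and of 52% in the other half: in this class the bonds have come less far at the saddle points of the less uphill steps; this step is of the less uphill half. The 159 classes computed alike, cut in three by their median reaction energies: in the most downhill third (-108.0 kcal/mol to -34.6 kcal/mol) the classes' saddle points lie at a median of 26%, in the middle third at 39%, in the third at the uphill end (-9.5 kcal/mol to +38.3 kcal/mol) at 51%; this step's class, at +6.0 kcal/mol, is of the last third; for related steps textbooks know this direction, the more downhill the earlier the saddle point, as the Hammond postulate. In this step's class the bonds have come within 3 points of the class's median in eight of ten or more of the steps: so much to allow for on a next step of the class; less far the less uphill that next step is.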